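`C/[CH:9]=[CH:2]/[CH:7]=[CH:3]/Cl.FC(F)(F)[CH:4]=[O:6]>>C[C@H:9]1[CH:2]=[CH:7][C@@H:3](Cl)[O:6][C@H:4]1C(F)(F)F`

`CO/[CH:3]=[CH:7]/[CH:2]=[CH:9]/C.FC(F)(F)[CH:4]=[O:6]>>CO[C@H:3]1[CH:7]=[CH:2][C@@H:9](C)[C@@H:4](C(F)(F)F)[O:6]1`

Read from left to right, both reactions drawn here are of one class: each is a hetero-Diels-Alder reaction of a diene with a heterodienophile.

Both members share the heterodienophile, an aldehyde whose carbon C4 carries a trifluoromethyl group and a hydrogen and is doubly bonded to O6. Both also share the skeleton of the diene, the four-carbon chain C9, C2, C7, C3, with double bonds C9-C2 and C7-C3 and a single bond C2-C7; a methyl group sits on the terminal carbon C9. In each reaction two new bonds form: C9-C4 closes between the methyl-bearing diene end and the aldehyde carbon, and C3-O6 closes between the other diene end and the aldehyde oxygen. No bond breaks. C9-C2 drops to a single bond, C7-C3 drops to a single bond, C4-O6 drops to a single bond, and C2-C7 rises to a double bond. The one group that is changed sits on C3, an atom that gains a bond: the chloro member carries a chlorine atom there, the methoxy member a methoxy group bound through its oxygen. Each product is a six-membered ring of C9, C2, C7, C3, O6 and C4, with one ring oxygen and the double bond C2-C7. Its C3 bears the varied group beside O6, its C4 the trifluoromethyl group and its C9 the methyl group.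

No lower barrier is named where the two lie within 1.0 kcal/mol; every barrier below is an electronic energy in the gas phase; a barrier means, for both members, the height above the separated molecules; each structure is the one optimised at B3LYP-D3(BJ)/def2-SVP, whatever the level of its energy. The chloro member's barrier stands at 20.1 kcal/mol and the methoxy member's at 13.3 kcal/mol at B3LYP/def2-SVP; between the two lies a gap of 6.8 kcal/mol, the methoxy member being the lower. At B3LYP-D3(BJ)/def2-SVP the calculation gives 11.6 kcal/mol for the chloro member and 4.5 kcal/mol for the methoxy member: the methoxy member has the lower barrier, by 7.1 kcal/mol. Set against B3LYP/def2-SVP, B3LYP-D3(BJ)/def2-SVP moves the chloro member's barrier by -8.5 kcal/mol and the methoxy member's by -8.8 kcal/mol; the methoxy member's barrier less the chloro member's makes a gap of -6.8 kcal/mol before the change and of -7.1 kcal/mol after, a move of 0.3 kcal/mol. With 509 pairs of 516 reactions of this class counted, the median size of a barrier's move is 7.2 kcal/mol, that of a gap's move 0.3 kcal/mol; 0.8 kcal/mol or less is the move of eight gaps in ten; 349 of the pairs have a gap that is called at B3LYP/def2-SVP: at B3LYP-D3(BJ)/def2-SVP the order is kept in 322 of these, turned round in 2 and too close to call in 25; this pair is one of those counted. When a further pair of the class is taken up, what the gap is at B3LYP/def2-SVP serves as the estimate at B3LYP-D3(BJ)/def2-SVP, and eight of ten stay within 0.8 kcal/mol of that; a barrier by itself moves by 7.2 kcal/mol in the median, at least twice as far as a gap (0.3 kcal/mol); these numbers leave aside how near either level comes to the truth. This pair's gap moves by 0.3 kcal/mol, within the allowance of 0.8 kcal/mol; the order of the two holds, with the methoxy member the lower at B3LYP/def2-SVP as at B3LYP-D3(BJ)/def2-SVP.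

How often such an estimate holds was counted on some computed cases of the class; for further cases it may hold less often.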